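`c1csc([C:2]#[N+:8][O-:7])c1.CC[CH:3]=[S:6]`

Note to self, one step, read off the drawing. On one partner, C2 carries a thiophene ring through a single bond, and a triple bond joins it to N8. N8 bears the positive formal charge. O7, bonded to N8 alone, bears the negative one. On the other partner, C3 carries an ethyl group and one hydrogen and is double-bonded to S6, and S6 has nothing else on it.

Written out with labels, the reaction is `c1csc([C:2]#[N+:8][O-:7])c1.CC[CH:3]=[S:6]>>CC[C@H:3]1[O:7][N:8]=[C:2](c2cccs2)[S:6]1`.

As drawn, from left to right, this step is a 1,3-dipolar cycloaddition of a nitrile oxide to a thiocarbonyl group.

Two bonds form: C2-S6 and O7-C3. The product is drawn with a five-membered ring. Going round it: C3, O7, N8, C2, S6. In the drawing, S6-C3 drops to a single bond and C2-N8 drops to a double bond. The thiophene ring stays on C2 and the ethyl group stays on C3. C3 ends up with four different substituents: ethyl, hydrogen, O7 and S6. O7 is now bonded to both N8 and C3, and S6 to both C3 and C2. No formal charges are left in the product as drawn.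

Now the path. Unless something else is named, an energy here is an electronic energy at B3LYP-D3(BJ)/def2-SVP in the gas phase and a barrier is counted from the complex of the two partners. Bond orders are Wiberg bond orders in the IAO basis. Along the path the bonds change in one stage.

Where does the transition state lie? On the computed path, the transition state is reached at 38% of the stretch of the path in which the bonds change. The pairs to watch at that point are C2 with S6 and O7 with C3. In the calculation, once 38% of the stretch of the path in which the bonds change lies behind, the electronic energy at B3LYP-D3(BJ)/def2-SVP in the gas phase has come to 7.2 kcal/mol above the complex of the two partners; C2-S6 measures 2.47 Å (bond order 0.26), O7-C3 measures 2.30 Å (0.23).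

How high is the barrier? The calculation gives a 7.2 kcal/mol barrier above the complex of the two partners, in electronic energy at B3LYP-D3(BJ)/def2-SVP in the gas phase. Beside it stands a 7.9 kcal/mol barrier above the complex of the two partners, in electronic energy at ωB97M-V/def2-TZVP//B3LYP-D3(BJ)/def2-SVP in the gas phase.

How far have the bond changes come at the transition state? Judged by how far the bond changes have come at the transition state, 25% on average (under 40% early, over 60% late), the transition state is early; the per cent of the stretch says where it lies on the way, which is another measure.

Same two pairs, C2 with S6 and O7 with C3, on the other side of the transition state. On the same path, once 98% of the stretch of the path in which the bonds change lies behind, the electronic energy at B3LYP-D3(BJ)/def2-SVP in the gas phase has come to 28.2 kcal/mol below the complex of the two partners; C2-S6 measures 1.89 Å (bond order 0.96), O7-C3 measures 1.48 Å (0.90).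

By the calculation, the point at 98% of that stretch is not the path's end: its energy stands 6.6 kcal/mol above the minimum at the product end of the path. The computed step carries a reaction energy that comes to -34.8 kcal/mol between the minima at the two ends of the path, in electronic energy at B3LYP-D3(BJ)/def2-SVP in the gas phase. On the same geometries the more reliable ωB97M-V/def2-TZVP gives this step a reaction energy of -45.5 kcal/mol.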